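The reactant is a three-membered ring of two carbons and one nitrogen, with a carbon-nitrogen double bond inside it. One ring carbon carries a vinyl group, the other two methyl groups. The product is an open-chain isocyanide.

`C=[CH:9][C:3]1=[N:8][C:7]1(C)C>>C=[CH:9][C:7](C)(C)[N+:8]#[C-:3]`

As drawn, C7-C9 forms, while C7-C3 and C3-C9 break.

In the order reactant end of the path, transition state, product end, the bonds that change have these Wiberg orders (IAO basis, at B3LYP-D3(BJ)/def2-SVP): C7-C9 0.03, 0.42, 0.98; C7-C3 0.97, 0.47, 0.03; C3-C9 1.09, 0.82, 0.02; C3-N8 1.82, 1.92, 2.65.

C7-C3 is the carbon-carbon bond of the ring, and C3-C9 ties the vinyl group to the ring. In the calculation, among the bonds that form or break the one furthest along at the transition state is C7-C3, which breaks, at 53% of its change in bond order; the one least far along is C3-C9, which breaks, at 25%.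

The synchronicity at the transition state is 0.82: it is counted only over the bonds that form or break (C7-C9, C7-C3 and C3-C9), not over those that only change their order, and 1 would mean that all of them have gone through the same share of their change in bond order.

Atom by atom, the IAO charge, at B3LYP-D3(BJ)/def2-SVP, in e at the reactant end of the path, the transition state, the product end: N8 -0.29, -0.27, -0.12; C3 0.14, 0.02, -0.11; C7 0.11, 0.26, 0.14; C9 -0.15, -0.13, -0.12.

C7 is the ring carbon with the two methyl groups, bonded to N8 on both sides of the reaction. C7 is more positive at the transition state than at either end of the path: by 0.15 e than at the reactant end, by 0.12 e than at the product end.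

C3 is the doubly bonded ring carbon, and in the product it is the terminal carbon of the isocyanide group, drawn with a negative formal charge. The computed charges show that among the labelled atoms C3 has become more negative by 0.12 e on the way to the transition state, more than any other.

Added up over the changing bonds that end at one atom, the Wiberg orders at the reactant end of the path, at the transition state and at the product end come to: C7 (C7-C9 and C7-C3): 1.00, 0.89, 1.01, lowest at the transition state; C3 (C7-C3, C3-C9 and C3-N8): 3.88, 3.21, 2.70, at the transition state neither lowest nor highest by as much as 0.10.

Of every 100 labelled carbon and hydrogen atoms, in the steps computed for this set as this one was, that have two or more changing bonds and are more positive at the transition state than at either end of the path, the sum of these bonds' orders is lowest at the transition state, by 0.10 or more against both ends, in 84, neither lowest nor highest by that much in 15, and highest in 1; C7 is one of the 84 with the lowest sum at the transition state.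

For the passage of the vinyl group from C3 to C7, the calculation finds a barrier in electronic energy above the minimum at the reactant end of the path at ωB97M-V/def2-TZVP//B3LYP-D3(BJ)/def2-SVP in the gas phase that comes to 55.4 kcal/mol.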